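`O=[CH:9]O.N=[C:6]=[NH:8]`

As drawn, the reacting carbon C9 of formic acid carries the hydrogen H9 beside a carbonyl oxygen and a hydroxyl group, and the reacting carbon C6 of carbodiimide is doubly bonded to two nitrogens, N8 and an unlabelled one, each with a hydrogen of its own: `O=[CH:9]O.N=[C:6]=[NH:8]>>[H]/N=[C:6](/[NH2:8])[C:9](=O)O`. A class here gathers steps in which the same bonds change; in this step a carbon-carbon bond forms, a hydrogen-nitrogen bond forms, a carbon-hydrogen bond breaks and a carbon-nitrogen double bond becomes a single bond; its fellow members are steps that start from two molecules, from a public data set, recomputed here. Of a structure only the changing bonds, and which of them have an atom in common, decide on membership; 10 non-hydrogen atoms is the largest member's size. In formic acid, H9 is the carbon's hydrogen, a different atom from the hydroxyl hydrogen on oxygen. In carbodiimide, C6 bears no hydrogen, and of its two double bonds the one to N8 is the one that changes. The C9-H9 bond breaks, and H9 moves to N8, where the N8-H9 bond forms. The C9-C6 bond forms between the two carbons, and C6-N8 drops to a single bond. At the saddle point C9, C6, N8 and H9 form a ring of four atoms. The product is one molecule, joined through the C9-C6 bond: C6 now bears a carboxylic acid group built on C9, an amino group built on N8, and the double bond to the unlabelled nitrogen. Geometries from B3LYP-D3(BJ)/def2-SVP; on them electronic energies in the gas phase, barriers from the separated molecules. This step's barrier reads 67.1 kcal/mol at B3LYP/def2-SVP and 64.2 kcal/mol at B3LYP-D3(BJ)/def2-SVP, a move by -2.9 kcal/mol. That move has a median of -4.4 kcal/mol in its class (76 steps computed alike) and runs from -6.0 kcal/mol to -3.3 kcal/mol in eight of ten: this step lies over the upper end of that span. A next step of this class computed alike: its barrier at B3LYP/def2-SVP plus the class's median, give or take 1.6 kcal/mol, is what to expect at B3LYP-D3(BJ)/def2-SVP: it held in eight of ten or more of these steps. If nothing is added, this step's barrier at B3LYP/def2-SVP is 2.9 kcal/mol off the one at B3LYP-D3(BJ)/def2-SVP; once the median is added the distance is 1.5 kcal/mol (the sum: 62.7 kcal/mol): within the allowance; the allowance is the longer of the span's two sides from the median, so a step beyond the end nearer the median can still lie within the allowance. This step is one of the 76 steps counted.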